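`c1(c(F)cc2c(=O)[c:9](-[c:2]3n[nH][c:1]([n:5]3-[c:10]3[c:7]([CH3:3])ccc[cH:4]3)=[S:8])cn(c2c1OC)C1CC1)F`

How high is the barrier to turning the tolyl ring about N5-C10 in this triazole-thione? The structure in question is `c1(c(F)cc2c(=O)[c:9](-[c:2]3n[nH][c:1]([n:5]3-[c:10]3[c:7]([CH3:3])ccc[cH:4]3)=[S:8])cn(c2c1OC)C1CC1)F`. The quinolone carries fluorine, methoxy and cyclopropyl groups. Behind the energies and structures stands OrbMol v2 (a neural network potential). The moving part is the tolyl ring on N5, attached through N5-C10. The step is the passage of two linked aromatic rings through a common plane. Next to the axis, C2 bears an aryl ring, C1 bears a sulfur substituent, C7 bears a methyl group and C4 bears a hydrogen. Going through the plane brings C2 past C4 and C1 past C7.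

The forecaster reasoned that the tolyl ring began almost perpendicular to the triazole, as any flattening pressed its ortho positions into both neighbours of N5 and the weak conjugation across N5-C10 offered little resistance. A small departure from that upright stance seemed likely, with the ring leaning toward the face of the turned quinolone and the methyl easing away from sulfur. In the flat form, the forecaster judged the passage of the methyl on C7 by sulfur to be the dominant clash. H4 on C4 had to pass the quinolone attachment at the same moment, but the quinolone was taken to stand almost perpendicular to the triazole and present C9 edge-on, a real but smaller penalty. The wide exterior angles of the triazole were thought to splay the substituents apart, and bending at N5 and C10, out-of-plane bending of the methyl and light puckering of the rings were counted as further relief. Those relaxations held the forecast below extreme values, yet the barrier was still judged high, with the flat form strongly strained.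

The calculation follows the tolyl ring along the whole of this passage. The potential mimics ωB97M-V with def2-TZVPD. The twist about N5-C10 passes from about 70° in the starting form to 4° at the top of the barrier and to about 85° in the final form. For the twist at the start the guess came to 80°, about 10° too wide. The zero is the starting minimum, with gas-phase electronic energy. The turn requires a barrier of 32.8 kcal/mol. The barrier rests on a single starting conformer. The guess for the barrier, 25.0 kcal/mol, lay 7.8 kcal/mol too low. End minus start comes to 0.9 kcal/mol, and the two count as level. At the top of the barrier the torsion C2-N5-C10-C7 comes to 180°. Where C2 passes C4, the nearest approach is C9···H4 at 2.08 Å. Where C1 passes C7, the nearest approach is S8···H3 at 2.61 Å. The angle C2-N5-C10 is 126° in the starting form, 124° at the top of the barrier and 126° in the final form. N5-C10 runs from 1.43 Å in the starting form to 1.46 Å at the top of the barrier and to 1.43 Å in the final form. Only this passage was computed, not the one that brings C2 past C7.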